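The bonds to be made and broken in `O=[N+]([O-])c1ccc([C:7]2=[CH:6][C@H:2]3[O:8][C:9](=O)[C@:5]2(C(F)(F)F)[CH:1]=[CH:3]3)cc1>>O=[C:9]=[O:8].O=[N+]([O-])c1ccc(-[c:7]2[c:5](C(F)(F)F)[cH:1][cH:3][cH:2][cH:6]2)cc1` amount to two, C5-C9 and C2-O8, and both of them break; every other change is one of bond order. As drawn, from left to right, this step is a retro-Diels-Alder loss of carbon dioxide from the bicyclic adduct of a 2-pyrone and an alkyne.

The reactant is a bicycle with C2 and C5 as its bridgeheads, and three bridges of two atoms each run between them. One bridge is the double bond C1-C3, with C1 bonded to C5 and C3 bonded to C2. A second is the double bond C7-C6, with C7 bonded to C5 and C6 bonded to C2. The third is the ester link, in which O8 is bonded to C2 and the carbonyl carbon C9 is bonded to C5. Any two of these bridges, counted with the bridgeheads, make a ring of six members.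

Cutting C5-C9 and C2-O8 takes the ester bridge away whole. The departing unit is carbon dioxide: C9 keeps its carbonyl oxygen, and O8-C9 rises to a double bond. What stays behind is the six-membered carbocycle C5, C1, C3, C2, C6, C7, which is a benzene ring in the product. In the reactant that ring has C1-C3 and C7-C6 as its double bonds, while C5-C1, C5-C7, C3-C2 and C2-C6 are drawn single; these gain double-bond character in the product ring.

The two bridgeheads carry different groups. C5 has no hydrogen: besides C1, C7 and C9 it bears the trifluoromethyl group. C2 bears a hydrogen besides C3, C6 and O8. The neighbours of the bridgeheads differ as well. C7, next to C5, bears the para-nitrophenyl group, whereas C1, C3 and C6 each bear one hydrogen. The breaking carbon-carbon bond C5-C9 therefore stands at the carbon with the trifluoromethyl group, beside the aryl-bearing C7, and the breaking carbon-oxygen bond C2-O8 stands at a carbon flanked by two ring carbons that each bear a hydrogen. In the product the trifluoromethyl group on C5 and the para-nitrophenyl group on C7 stand on adjacent ring carbons, and the nitro group stays para to C7 on its own aryl ring.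

How far have C5-C9 and C2-O8 come at the saddle point of the path that joins these structures?

At B3LYP-D3(BJ)/def2-SVP in the gas phase: electronic energies, counted from the minimum at the reactant end of the path; a bond's progress is the share made of its change in Wiberg bond order between the path's two ends. The barrier comes to 14.1 kcal/mol, the reaction energy to -56.4 kcal/mol. The saddle point has C5-C9 at 1.81 Å (bond order 0.60) and C2-O8 at 1.89 Å (bond order 0.46). There the two breaking bonds have come 40% of their way on the mean; in its class, 372 steps computed alike, the median is 39% and eight of ten lie between 36% and 41%: this step lies at the upper edge of that span, within a point of its end. Halved at the median of their reaction energies, -53.4 kcal/mol, these steps show a median of 39% at the saddle points of the more downhill half and of 39% in the other half: within a point of each other: in this class the two halves do not part; this step is of the more downhill half. Three classes computed alike, in the order of their median reaction energies, each with that median and with the median of how far the bonds have come at its saddle points: this step's own class, 372 steps: -53.4 kcal/mol, 39%; 30 steps of the kind a gas-phase four-centre addition of a single alcohol molecule across the carbonyl group of a ketene: -10.6 kcal/mol, 49%; 237 steps of the kind a loss of carbon dioxide from a 1,3,4-oxathiazol-2-one to a nitrile sulfide: +8.3 kcal/mol, 62%. Over the steps of this step's class the bond in C5-C9's place is the further along at the saddle point in 0 of every 100, the one in C2-O8's place in 83; in 17 the two are level or no call can be made; in this step C2-O8 is the further along. On a next step of this step's class allow for 3 points to either side of the class's median: eight of ten or more of its steps lie within that.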